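`O=[C:1]1[CH:8]=[C:6](Cl)[C@H:4]1C1OCCO1`

Start with the four-membered ring. C1 carries the carbonyl oxygen, C8 beside it carries a single hydrogen, C6 carries the chlorine, and C4 carries a hydrogen and a five-membered ring with two oxygens. C4 is also bonded to C1, and that bond closes the four-membered ring. The chlorine on C6 therefore sits right next to the carbon with the oxygen-containing ring. The reaction as drawn is `O=[C:1]1[CH:8]=[C:6](Cl)[C@H:4]1C1OCCO1>>O=[C:1]=[CH:8]/[C:6](Cl)=[CH:4]/C1OCCO1`.

The step drawn here, read from left to right, is an electrocyclic ring opening of a cyclobutenone to a vinylketene.

Compare the two sides atom by atom. C1-C4 breaks, and the four-membered ring is gone. C1-C8 rises to a double bond, which leaves C1 with double bonds to both oxygen and C8. C6-C4 rises to a double bond, and C8-C6 drops to a single bond. The chlorine stays on C6, and the ring with two oxygens stays on C4.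

The drawing gives the bond changes but puts no energy on them. How high is the saddle point between ring and open chain? Where does the open chain stand against the ring? How far do those two numbers differ from one level to another?

The saddle point and the minima on both sides were optimised at B3LYP-D3(BJ)/def2-SVP, and each other level is a single point on those structures. The level is B3LYP-D3(BJ)/def2-SVP in the gas phase and the energies are given in electronic energy, unless something else is named; a barrier is counted from the reactant at its lowest located minimum.

The calculation finds a barrier in electronic energy above the reactant at its lowest located minimum at B3LYP-D3(BJ)/def2-SVP in the gas phase that comes to 24.7 kcal/mol. For the whole step from ring to open chain, it has a -0.5 kcal/mol reaction energy in electronic energy between the separate, relaxed molecules of the two sides at B3LYP-D3(BJ)/def2-SVP in the gas phase.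

The next single point uses B3LYP/def2-SVP. Here the barrier is a barrier in electronic energy above the reactant at its lowest located minimum at B3LYP/def2-SVP//B3LYP-D3(BJ)/def2-SVP in the gas phase that comes to 25.5 kcal/mol. The whole step comes out as a -1.9 kcal/mol reaction energy in electronic energy between the separate, relaxed molecules of the two sides at B3LYP/def2-SVP//B3LYP-D3(BJ)/def2-SVP in the gas phase. Going from B3LYP-D3(BJ)/def2-SVP to B3LYP/def2-SVP//B3LYP-D3(BJ)/def2-SVP, in electronic energy in the gas phase, moves the barrier, counted from the reactant at its lowest located minimum, by 0.7 kcal/mol, which counts as about the same.

The last single point changes functional and basis set alike. For the saddle point, the result is a barrier in electronic energy above the reactant at its lowest located minimum at ωB97M-V/def2-TZVP//B3LYP-D3(BJ)/def2-SVP in the gas phase that comes to 27.2 kcal/mol. Ring and open chain are then separated by a 0.7 kcal/mol reaction energy in electronic energy between the separate, relaxed molecules of the two sides at ωB97M-V/def2-TZVP//B3LYP-D3(BJ)/def2-SVP in the gas phase. Going from B3LYP-D3(BJ)/def2-SVP to ωB97M-V/def2-TZVP//B3LYP-D3(BJ)/def2-SVP, in electronic energy in the gas phase, raises the barrier, counted from the reactant at its lowest located minimum, by 2.4 kcal/mol.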